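`C=C[N:3]=[N+:2]=[N-:8].CS(=O)(=O)[C:4](C)=[CH2:9]>>C=C[N:3]1[N:2]=[N:8][CH2:9][C@@:4]1(C)S(C)(=O)=O`

`CC[N:3]=[N+:2]=[N-:8].CS(=O)(=O)[C:4](C)=[CH2:9]>>CC[N:3]1[N:2]=[N:8][CH2:9][C@@:4]1(C)S(C)(=O)=O`

As drawn, from left to right, either reaction is a 1,3-dipolar cycloaddition of an azide to an alkene.

One thing changes between the two drawings: the group on N3 of the azide is vinyl in the vinyl member and ethyl in the ethyl member. The rest of the drawing is common to both. Each azide is a chain of three nitrogens, N3, N2 and N8, with the carbon group on N3 and N8 as the open end. The partner in both reactions is one alkene: C4 carries a methyl group and a methylsulfonyl group, and C9 is a methylene end. Two bonds form, N3-C4 and N8-C9, tying the two ends of the azide to the two alkene carbons. C4-C9 drops to a single bond, and N3-N2 drops to a single bond. Every atom of both partners ends up in the product. The changed group sits directly on N3, an atom that takes on a new bond. Each product is a five-membered ring of N3, N2, N8, C9 and C4, with one double bond in the ring, between N2 and N8. C4 holds the methyl and methylsulfonyl groups in the ring, and N3 holds the vinyl or ethyl group. The vinyl group's carbon-carbon double bond stands untouched in its product.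

Two barriers that lie 1.0 kcal/mol or less apart count as too close to call; either member's barrier starts from the separated molecules; both levels use one set of geometries, optimised at B3LYP-D3(BJ)/def2-SVP; the barriers are given in electronic energy, in the gas phase.

At M06-2X/def2-TZVP the barrier is 19.8 kcal/mol for the vinyl member and 17.6 kcal/mol for the ethyl member; the ethyl member's is the lower by 2.2 kcal/mol.

For the vinyl member the barrier at ωB97M-V/def2-TZVP is 17.4 kcal/mol, for the ethyl member it is 15.3 kcal/mol: the ethyl member has the lower barrier, by 2.1 kcal/mol.

Set against M06-2X/def2-TZVP, ωB97M-V/def2-TZVP moves the vinyl member's barrier by -2.4 kcal/mol and the ethyl member's by -2.3 kcal/mol; with its sign, as the ethyl member's barrier less the vinyl member's, the gap reads -2.2 kcal/mol and then -2.1 kcal/mol: a move of 0.1 kcal/mol.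

Among 648 counted pairs that 640 reactions of the class form, the sizes of the moves have these medians: 2.3 kcal/mol for a barrier, 0.2 kcal/mol for a gap; for eight of ten gaps the move is 0.4 kcal/mol or less; among the 374 pairs with a called gap at M06-2X/def2-TZVP the order is the same at ωB97M-V/def2-TZVP for 353, the other way round for none and too close to call for 21; this pair is among those counted.

When a further pair of the class is taken up, the gap at M06-2X/def2-TZVP carries over to ωB97M-V/def2-TZVP as it is, within 0.4 kcal/mol in eight cases of ten; a single barrier is another matter: its median move, 2.3 kcal/mol, is at least twice the gap's, 0.2 kcal/mol; none of these numbers says how accurate either level is.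

Here the gap moves by 0.1 kcal/mol, which is within the allowance of 0.4 kcal/mol; the ethyl member has the lower barrier at M06-2X/def2-TZVP and at ωB97M-V/def2-TZVP alike: the order holds.

How often such an estimate holds was counted on some computed cases of the class; for further cases it may hold less often.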